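`C[CH2:8][C@:4](O)([O-:3])[C:1](C)=[O:2]`

C4 carries an ethyl group through its methylene carbon C8, a hydroxyl group and the negatively charged oxygen O3, and it is bonded to C1. C1 carries a methyl group and the doubly bonded oxygen O2. The step is drawn as `C[CH2:8][C@:4](O)([O-:3])[C:1](C)=[O:2]>>C[CH2:8][C@:1](C)([C:4](O)=[O:3])[O-:2]`.

Across the arrow the ethyl group passes from C4 to C1: the bond C8-C1 forms and the bond C4-C8 breaks. O3-C4 rises to a double bond, and C1-O2 drops to a single bond.

The step drawn here, read from left to right, is a 1,2-shift of a carbon group in the hydroxide adduct of an aliphatic 1,2-diketone, the migration step of the benzilic acid rearrangement.

How high is the climb to the saddle point of this shift, how does its height move from one kind of energy to the next, and from where is it counted?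

One convention comes before any number. What follows is electronic energy at ωB97M-V/def2-TZVP on geometries from B3LYP-D3(BJ)/ma-def2-SVP (with p functions on hydrogen) in a conductor-like polarizable continuum model of water wherever nothing else is named, with each barrier counted from the reactant at its lowest located minimum; the geometries were optimised in that medium too. The calculation gives a barrier of 24.8 kcal/mol in electronic energy above the reactant at its lowest located minimum at ωB97M-V/def2-TZVP//B3LYP-D3(BJ)/ma-def2-SVP (with p functions on hydrogen) in a conductor-like polarizable continuum model of water.

What does zero-point energy do to this height? Going from electronic energy to electronic energy with zero-point energy at B3LYP-D3(BJ)/ma-def2-SVP (with p functions on hydrogen) in a conductor-like polarizable continuum model of water moves the barrier, counted from the reactant at its lowest located minimum, by 0.9 kcal/mol, which counts as about the same. The step then has a barrier of 23.9 kcal/mol in electronic energy with zero-point energy above the reactant at its lowest located minimum at ωB97M-V/def2-TZVP//B3LYP-D3(BJ)/ma-def2-SVP (with p functions on hydrogen) in a conductor-like polarizable continuum model of water.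

And enthalpy? Going from electronic energy to enthalpy at B3LYP-D3(BJ)/ma-def2-SVP (with p functions on hydrogen) in a conductor-like polarizable continuum model of water lowers the barrier, counted from the reactant at its lowest located minimum, by 1.3 kcal/mol. That leaves a barrier of 23.5 kcal/mol in enthalpy above the reactant at its lowest located minimum at ωB97M-V/def2-TZVP//B3LYP-D3(BJ)/ma-def2-SVP (with p functions on hydrogen) in a conductor-like polarizable continuum model of water.

What of free energy, with every vibration taken as harmonic? Going from electronic energy to free energy (harmonic, 1 atm) at B3LYP-D3(BJ)/ma-def2-SVP (with p functions on hydrogen) in a conductor-like polarizable continuum model of water moves the barrier, counted from the reactant at its lowest located minimum, by 0.2 kcal/mol, which counts as about the same. The step carries a barrier of 24.6 kcal/mol in free energy (harmonic, 1 atm) above the reactant at its lowest located minimum at ωB97M-V/def2-TZVP//B3LYP-D3(BJ)/ma-def2-SVP (with p functions on hydrogen) in a conductor-like polarizable continuum model of water.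

The soft vibrations can be handled differently. The treatment of low modes after Grimme gives each vibration an entropy between that of a harmonic oscillator and that of a free rotor, closer to the rotor the softer the vibration, while zero-point energy and enthalpy stay harmonic. Going from electronic energy to free energy (low modes after Grimme, 1 atm) at B3LYP-D3(BJ)/ma-def2-SVP (with p functions on hydrogen) in a conductor-like polarizable continuum model of water moves the barrier, counted from the reactant at its lowest located minimum, by 0.4 kcal/mol, which counts as about the same. With this treatment the step has a barrier of 24.4 kcal/mol in free energy (low modes after Grimme, 1 atm) above the reactant at its lowest located minimum at ωB97M-V/def2-TZVP//B3LYP-D3(BJ)/ma-def2-SVP (with p functions on hydrogen) in a conductor-like polarizable continuum model of water.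

One choice remains, the standard state. The harmonic treatment at the other standard state gives a barrier of 24.6 kcal/mol in free energy (harmonic, 1 M) above the reactant at its lowest located minimum at ωB97M-V/def2-TZVP//B3LYP-D3(BJ)/ma-def2-SVP (with p functions on hydrogen) in a conductor-like polarizable continuum model of water. The treatment after Grimme there gives a barrier of 24.4 kcal/mol in free energy (low modes after Grimme, 1 M) above the reactant at its lowest located minimum at ωB97M-V/def2-TZVP//B3LYP-D3(BJ)/ma-def2-SVP (with p functions on hydrogen) in a conductor-like polarizable continuum model of water.

From where is all this counted? Every barrier so far stands on the zero named in the convention above. The minimum at the reactant end of the path is a starting point of its own, and from there the step has a barrier of 21.9 kcal/mol in electronic energy above the minimum at the reactant end of the path at ωB97M-V/def2-TZVP//B3LYP-D3(BJ)/ma-def2-SVP (with p functions on hydrogen) in a conductor-like polarizable continuum model of water.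

Where does the step lead?

The path ends with a reaction energy of -6.9 kcal/mol in electronic energy between the minima at the two ends of the path at B3LYP-D3(BJ)/ma-def2-SVP (with p functions on hydrogen) in a conductor-like polarizable continuum model of water.

The step closes with a reaction energy of -7.2 kcal/mol in electronic energy between the minima at the two ends of the path at ωB97M-V/def2-TZVP//B3LYP-D3(BJ)/ma-def2-SVP (with p functions on hydrogen) in a conductor-like polarizable continuum model of water.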